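I start from the bonds in `C[C:8](=[O:7])[C:9](c1ccccn1)=[C:1]=[O:6].C[C:5]#[CH:10]>>C[c:8]1[o:7][cH:10][c:5](C)[c:1](=[O:6])[c:9]1-c1ccccn1`. Two bonds form, O7-C10 and C1-C5. No atom leaves either molecule. O7-C8 drops to a single bond. C8-C9 rises to a double bond. C9-C1 drops to a single bond. C10-C5 drops from a triple to a double bond. The drawn product holds a six-membered ring of five carbons and one oxygen. The pyridine ring stays on C9 throughout. One methyl group stays on C8, the other on C5.

The step drawn here, read from left to right, is a [4+2] cycloaddition of an alpha-oxoketene with an alkyne to a 4H-pyran-4-one.

Now the questions. How high is the saddle point of this step? Is that height one number, or does it depend on the kind of energy I quote? I need a convention before I can answer. Unless something else is named, an energy here is an electronic energy at ωB97M-V/def2-TZVP on geometries from B3LYP-D3(BJ)/def2-SVP in the gas phase, and a barrier is counted from the separated molecules.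

I begin with the bare electronic energy. This step has a barrier in electronic energy above the separated molecules at ωB97M-V/def2-TZVP//B3LYP-D3(BJ)/def2-SVP in the gas phase that comes to 28.0 kcal/mol. That is my baseline.

I take the kinds of energy in turn and keep the saddle point fixed. Zero-point energy is the next term. With it the step has a barrier in electronic energy with zero-point energy above the separated molecules at ωB97M-V/def2-TZVP//B3LYP-D3(BJ)/def2-SVP in the gas phase that comes to 29.2 kcal/mol. Thermal terms come next, and enthalpy brings a barrier in enthalpy above the separated molecules at ωB97M-V/def2-TZVP//B3LYP-D3(BJ)/def2-SVP in the gas phase that comes to 28.5 kcal/mol.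

Now I go to free energy. The harmonic treatment yields a barrier in free energy (harmonic, 1 atm) above the separated molecules at ωB97M-V/def2-TZVP//B3LYP-D3(BJ)/def2-SVP in the gas phase that comes to 40.8 kcal/mol. I keep that kind of energy and replace the harmonic low modes. The treatment after Grimme yields a barrier in free energy (low modes after Grimme, 1 atm) above the separated molecules at ωB97M-V/def2-TZVP//B3LYP-D3(BJ)/def2-SVP in the gas phase that comes to 41.3 kcal/mol.

One choice is still open. For a dissolved species, the standard state is the fixed reference concentration at which its free energy is counted. I switch to the molar convention. The harmonic treatment now yields a barrier in free energy (harmonic, 1 M) above the separated molecules at ωB97M-V/def2-TZVP//B3LYP-D3(BJ)/def2-SVP in the gas phase that comes to 38.9 kcal/mol. The treatment after Grimme now yields a barrier in free energy (low modes after Grimme, 1 M) above the separated molecules at ωB97M-V/def2-TZVP//B3LYP-D3(BJ)/def2-SVP in the gas phase that comes to 39.4 kcal/mol.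

Where does the step lead? The path has a reaction energy of -59.2 kcal/mol in electronic energy between the minima at the two ends of the path at B3LYP-D3(BJ)/def2-SVP in the gas phase. The step ends with a reaction energy of -52.8 kcal/mol in electronic energy between the minima at the two ends of the path at ωB97M-V/def2-TZVP//B3LYP-D3(BJ)/def2-SVP in the gas phase.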